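How close can someone come to the barrier and the transition state of this step from the drawing alone?

Let us begin with what the forecaster could see, and what not. The structures, the bonds that change, the level and the medium were open to it; the numbers of the calculation were closed to it. You can stand in the same place and do the reading yourself. The step as drawn is `C[Si](C)(C)[C@H:5]([CH2:7][CH:8]=[CH2:1])[C:6](Cl)=[CH2:3]>>C[Si](C)(C)/[CH:5]=[C:6](/Cl)[CH2:3][CH2:1][CH:8]=[CH2:7]`.

Read it atom by atom. C5 carries the trimethylsilyl group and is joined to C7 and to C6. C6 bears the chlorine and a double bond to C3. C7 is joined to C8, and C8 has a double bond to C1. That gives a chain of six atoms running C1, C8, C7, C5, C6, C3. In the product, C1-C3 is a new bond and C7-C5 is lost. C5-C6 and C8-C7 each rise to a double bond, while C1-C8 and C6-C3 each drop to a single bond. The step drawn here, read from left to right, is a Cope rearrangement.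

Now follow the reasoning from the structures. The forecaster reasoned from the barrier of the unsubstituted hexadiene. The forecaster expected the silyl group and the chlorine to shave something off that barrier. The forecaster argued that a silyl group should weaken the bond it is attached to. The forecaster judged the step clearly exothermic, since the product carries a trisubstituted alkene with both silicon and chlorine on it. The forecaster concluded that the transition state should be displaced toward the reactant and so be early. It expected C7-C5 to be only slightly stretched at that point, and it expected C1-C3 to be still open.

Now to the energies. Unless something else is named, barriers are counted from the reactant at its lowest located minimum and given in electronic energy, in the gas phase, at ωB97X-D/def2-TZVP//B3LYP-D3(BJ)/def2-SVP. How high is the climb? One set of structures, the saddle point and the minima on both sides as optimised at B3LYP-D3(BJ)/def2-SVP, gives a barrier in electronic energy above the reactant at its lowest located minimum in the gas phase of 31.3 kcal/mol at B3LYP-D3(BJ)/def2-SVP, 30.1 kcal/mol at B3LYP-D3(BJ)/def2-TZVP, 33.9 kcal/mol at M06-2X/6-31G(d), 37.2 kcal/mol at ωB97X-D/def2-SVP and 36.1 kcal/mol at ωB97X-D/def2-TZVP. The blind forecast of 30.0 kcal/mol for the barrier in electronic energy above the reactant at its lowest located minimum at ωB97X-D/def2-TZVP//B3LYP-D3(BJ)/def2-SVP in the gas phase proved 6.1 kcal/mol too low. For the step as a whole the calculation has a -2.9 kcal/mol reaction energy in electronic energy between the reactant and the product, each at its lowest located minimum at ωB97X-D/def2-TZVP//B3LYP-D3(BJ)/def2-SVP in the gas phase. What does a continuum medium do to the climb? The barrier, counted from the reactant at its lowest located minimum, moves by 0.8 kcal/mol on the way from the gas phase into the SMD (solvation model based on density) continuum model of acetonitrile, at B3LYP-D3(BJ)/def2-SVP, in electronic energy: the two values count as about the same.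

Next comes the saddle point itself. The six reacting atoms form a ring of six atoms there, in a chair: they lie roughly as in the chair form of cyclohexane. The path runs in one stage, and the saddle point has a single imaginary frequency of 477i cm-1.

The new bond ends up with a C1-C3 distance of 1.55 Å at the product end of the path, and on the way there the path passes a C1-C3 distance of 2.10 Å at the transition state. The forecast of 2.15 Å for C1-C3 proved 0.05 Å too long, which counts as a hit. For the other bond the path starts from a C7-C5 distance of 1.56 Å at the reactant end of the path and passes a C7-C5 distance of 2.09 Å at the transition state. The forecast of 2.02 Å for C7-C5 proved 0.07 Å too short, which counts as a hit.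

How far along is that? By bond order is meant the Wiberg bond order in the IAO basis, by charge the IAO charge, at B3LYP-D3(BJ)/def2-SVP. The two bonds in question show a C1-C3 bond order of 0.45 at the transition state and a C7-C5 bond order of 0.48. Around C6 the computed values are a C5-C6 bond order of 1.39 and a C6-C3 bond order of 1.44. Around C8 the optimised structure has a C8-C7 bond order of 1.42 and a C1-C8 bond order of 1.46. C1-C3 has covered 46% of the way to its product bond order, and C7-C5 has covered 50% of the way to its product bond order. On average the two forming and breaking bonds stand at 48% of their change in bond order, with a synchronicity of 0.96 at the transition state. The blind forecast that the transition state would be early does not hold: the transition state is central.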